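`Fc1cccc(-c2ccc[n:4]c2)c1.C[C:1](=[O:5])[O:7][OH:3]`

The bonds to make or break are N4-O3, H3-O5, O3-H3 and O3-O7, and they stand in this reaction: `Fc1cccc(-c2ccc[n:4]c2)c1.C[C:1](=[O:5])[O:7][OH:3]>>Fc1cccc(-c2ccc[n+:4]([O-:3])c2)c1.C[C:1]([OH:5])=[O:7]`.

The step drawn here, read from left to right, is an oxidation of a pyridine at nitrogen to its N-oxide by a peracid.

What are the two molecules? The first is a pyridine with N4 as its ring nitrogen. The ring carbon two bonds away from N4 carries a phenyl ring, and that phenyl ring bears a fluorine meta to the link between the rings. The second is peracetic acid. Its carbon C1 bears a methyl group, a double bond to O5 and a single bond to O7. O7 is joined to O3, and O3 bears H3.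

What sits at the reacting atoms? N4 has two ring carbons as neighbours, each of them bearing a hydrogen, and N4 itself bears no hydrogen and no formal charge. O3 has exactly two neighbours, O7 and H3, and the O3-O7 link is the one oxygen-oxygen bond in the drawing.

What happens to O3? It exchanges both of its partners: O3-O7 breaks, O3-H3 breaks, and N4-O3 forms.

Where does H3 end up? On O5, where H3-O5 forms. At the carbon, C1-O5 drops to a single bond and O7-C1 rises to a double bond.

What is new in the products? N4 now carries a formal positive charge and O3 a formal negative one, as the oxygen of the N-oxide. The second product is acetic acid, with O5 as its hydroxyl oxygen and O7 as its carbonyl oxygen.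

The two barriers are taken from the separated molecules; one level serves throughout, B3LYP-D3(BJ)/def2-SVP, for geometries and harmonic frequencies too; free energies are for ideal gases at 1 atm each, 298.15 K; in this class two molecules meet at the saddle point. From electronic to Gibbs free energy a barrier adds three changes: zero-point energy, thermal enthalpy, and entropy times minus the temperature. On this step a correction of +10.2 kcal/mol links the electronic barrier, 12.5 kcal/mol, to the barrier in free energy, 22.7 kcal/mol. The entropy term alone comes to +10.3 kcal/mol: at the saddle point two molecules move as one unit, and free motion has turned into vibration. The class is counted over 58 steps: their median correction is +10.2 kcal/mol, and four in five of them fall between +9.7 kcal/mol and +12.4 kcal/mol; the step told here lies inside that range. Expect a further step's barrier in free energy to be its electronic barrier plus 10.2 kcal/mol, with a margin of 2.2 kcal/mol, as in at least four of five counted steps of the class. Applied here the rule yields 22.7 kcal/mol, the calculation 22.7 kcal/mol; that leaves 0.0 kcal/mol, which is inside the margin.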